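`Fc1ccc([C:6]#[N+:8][O-:1])cc1.C[C:7]#[C:3]Br`

Notes to self, read off the drawing. C6 carries a para-fluorophenyl group, C7 a methyl group and C3 a bromine atom, while N8 and O1 carry no substituent at all. The reaction as drawn: `Fc1ccc([C:6]#[N+:8][O-:1])cc1.C[C:7]#[C:3]Br>>C[c:7]1[c:6](-c2ccc(F)cc2)[n:8][o:1][c:3]1Br`. As drawn, from left to right, this step is a 1,3-dipolar cycloaddition of a nitrile oxide to an alkyne.

The nitrile oxide `[O-:1][N+:8]#[C:6]c1ccc(F)cc1` is a benzene ring with fluorine on one carbon and, on the carbon para to it, the three-atom unit C6, N8, O1. C6 is triple-bonded to N8, N8 has a formal positive charge, and O1, single-bonded to N8, has a formal negative charge. The alkyne `C[C:7]#[C:3]Br` is small: C7 and C3 share the triple bond, and neither of them bears a hydrogen. The open ends of the three-atom unit are C6 and O1, and the labels pair them with the alkyne carbons: C6 with the methyl-bearing C7, O1 with the bromine-bearing C3.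

C6-C7 forms. O1-C3 forms. Those are the two new bonds, and nothing breaks as drawn. C6-N8, drawn triple, drops to a double bond, and C7-C3, also drawn triple, drops to a double bond. The bonds to fluorine, bromine and the methyl carbon are untouched. At the saddle point the reacting atoms form a ring of five atoms.

The product `C[c:7]1[c:6](-c2ccc(F)cc2)[n:8][o:1][c:3]1Br` is neutral, with formal charges on neither N8 nor O1. What is new in it is the ring through O1, N8, C6, C7 and C3, where C6 bears the para-fluorophenyl group, C7 the methyl group and C3 the bromine atom.

Counted from the separated molecules; in this class two molecules meet at the saddle point; all at B3LYP-D3(BJ)/def2-SVP, geometries and harmonic frequencies too, as ideal gases at 298.15 K and 1 atm each. From electronic to Gibbs free energy a barrier adds three changes: zero-point energy, thermal enthalpy, and entropy times minus the temperature. 14.2 kcal/mol in electronic energy, 25.3 kcal/mol in free energy: a correction of +11.1 kcal/mol. By itself the entropy term is +10.8 kcal/mol: two molecules that moved freely are one unit at the saddle point, and that motion is now vibration. Over 118 counted reactions of the class: a median of +13.4 kcal/mol, +11.8 kcal/mol to +15.2 kcal/mol for four in five; here it lies under that range. Among these reactions a correction of +13.4 kcal/mol brought the electronic barrier to the one in free energy, within a margin of 1.8 kcal/mol, in at least four cases in five. Here: 27.6 kcal/mol by the sum, 25.3 kcal/mol by the calculation: 2.3 kcal/mol apart, outside the margin.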